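Which bonds have to be made and broken, and between which labelled atoms, in `C/[N+:9]([O-:4])=[CH:6]/C1CC1.C1CC1[C:1]#[CH:7]>>C[N:9]1[O:4][CH:7]=[C:1](C2CC2)[C@@H:6]1C1CC1`? The step drawn here, read from left to right, is a 1,3-dipolar cycloaddition of a nitrone to an alkyne. Two bonds form: C6-C1, which joins the carbon end of the nitrone to the alkyne carbon bearing the cyclopropyl group, and O4-C7, which joins the nitrone oxygen to the alkyne carbon bearing hydrogen. No pair of bonded atoms is drawn as coming apart. C6-N9 drops to a single bond, and C1-C7, a triple bond in the reactant, ends as a double bond. In the nitrone, N9 carries a methyl group and a formal positive charge, O4 carries a formal negative charge, and C6 carries one hydrogen and a second cyclopropyl group. The product has no formal charges. Its ring has five atoms, N9, O4, C7, C1 and C6, in that order around the ring. In this ring C6 is a stereocentre, drawn as a single configuration, with hydrogen, a cyclopropyl group, N9 and C1 as its four substituents. The geometries are those optimised in the gas phase, and a solvent model enters by single-point energies on them; every barrier here is an electronic energy at B3LYP-D3(BJ)/def2-SVP; each barrier stands above the separated molecules. The barrier of this step is 10.7 kcal/mol in the gas phase, 14.9 kcal/mol in a conductor-like polarizable continuum model of acetonitrile: a change of +4.2 kcal/mol. Looking at all 473 counted steps of this class, the shift of the barrier has +3.8 kcal/mol as its median and +2.3 kcal/mol to +5.1 kcal/mol as the span of eight in ten; this step belongs to those counted and lies within that span. If a further step of this class is in question, add 3.8 kcal/mol to the value in the gas phase, and the result estimates that step's barrier in the conductor-like model of acetonitrile; the margin on that is 1.5 kcal/mol (so far does the span reach from its median); such a margin leaves the continuum model's own error aside. Worked through for this step, 10.7 kcal/mol plus 3.8 kcal/mol equals 14.5 kcal/mol, beside 14.9 kcal/mol computed in the conductor-like model of acetonitrile, a distance of 0.4 kcal/mol, inside the margin; the barrier in the gas phase, left as it is, lies 4.2 kcal/mol from the value computed in the conductor-like model of acetonitrile.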